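`O=[N+]([O-])c1ccc([C:9]#[N+:1][CH2-:6])cc1.c1coc([C:7]#[CH:5])n1`

Five atoms make up the ring in which the bonds change: C9, N1 and C6 from one molecule, C7 and C5 from the other, in `O=[N+]([O-])c1ccc([C:9]#[N+:1][CH2-:6])cc1.c1coc([C:7]#[CH:5])n1>>O=[N+]([O-])c1ccc([C:9]2=[N:1][CH2:6][C:7](c3ncco3)=[CH:5]2)cc1`. As drawn, from left to right, this step is a 1,3-dipolar cycloaddition of a nitrile ylide to an alkyne. Reading the drawing: C9-C5 forms and C6-C7 forms, and these two new bonds close the ring. C9-N1 and C5-C7 are drawn as triple bonds on the left and as double bonds on the right.

How high is the barrier at this one saddle point? Which number do I quote, given that both the kind of energy and the starting point of the count can change? And where does the step end up?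

The convention for these notes: barriers are counted from the separated molecules; unless something else is named they are given in electronic energy, in the gas phase, at ωB97M-V/def2-TZVP//B3LYP-D3(BJ)/def2-SVP. Note to self: it stays the same saddle point all the way through, and only the way of counting changes in the lines below.

Start from the bare electronic energy. This saddle point has a 3.4 kcal/mol barrier in electronic energy above the separated molecules at ωB97M-V/def2-TZVP//B3LYP-D3(BJ)/def2-SVP in the gas phase. Next rung, zero-point energy: here the step has a 4.0 kcal/mol barrier in electronic energy with zero-point energy above the separated molecules at ωB97M-V/def2-TZVP//B3LYP-D3(BJ)/def2-SVP in the gas phase. Then enthalpy, where the step shows a 3.9 kcal/mol barrier in enthalpy above the separated molecules at ωB97M-V/def2-TZVP//B3LYP-D3(BJ)/def2-SVP in the gas phase.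

The free energy of activation is the difference in Gibbs free energy between the saddle point and the chosen starting point, the quantity that transition-state theory puts into the rate constant. With the harmonic treatment, the calculation gives a 15.7 kcal/mol barrier in free energy (harmonic, 1 atm) above the separated molecules at ωB97M-V/def2-TZVP//B3LYP-D3(BJ)/def2-SVP in the gas phase. Switching the standard state brings a 13.8 kcal/mol barrier in free energy (harmonic, 1 M) above the separated molecules at ωB97M-V/def2-TZVP//B3LYP-D3(BJ)/def2-SVP in the gas phase. Back at the first standard state, the treatment of the low modes is the next thing to switch, and the step carries a 17.4 kcal/mol barrier in free energy (low modes after Grimme, 1 atm) above the separated molecules at ωB97M-V/def2-TZVP//B3LYP-D3(BJ)/def2-SVP in the gas phase. Both switches in place, the step has a 15.5 kcal/mol barrier in free energy (low modes after Grimme, 1 M) above the separated molecules at ωB97M-V/def2-TZVP//B3LYP-D3(BJ)/def2-SVP in the gas phase.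

All of that counts from the separated molecules. A second zero is on offer. From that second zero the step has an 8.7 kcal/mol barrier in electronic energy above the complex of the two partners at ωB97M-V/def2-TZVP//B3LYP-D3(BJ)/def2-SVP in the gas phase. The free energy from the same zero comes out as a 10.4 kcal/mol barrier in free energy (harmonic, 1 atm) above the complex of the two partners at ωB97M-V/def2-TZVP//B3LYP-D3(BJ)/def2-SVP in the gas phase. With the low modes after Grimme, the complex as zero gives a 9.7 kcal/mol barrier in free energy (low modes after Grimme, 1 atm) above the complex of the two partners at ωB97M-V/def2-TZVP//B3LYP-D3(BJ)/def2-SVP in the gas phase.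

How far apart do the two zeros lie? Counted from the complex of the two partners the barrier in electronic energy at B3LYP-D3(BJ)/def2-SVP in the gas phase is 7.8 kcal/mol higher than counted from the separated molecules. The depth of the complex is no sharp number here: in a double-zeta basis close partners borrow each other's basis functions, and that lowers both the complex and the transition state by a few kcal/mol against the separated molecules.

Where does the step lead? The step shows a reaction energy in electronic energy between the minima at the two ends of the path at B3LYP-D3(BJ)/def2-SVP in the gas phase that comes to -92.8 kcal/mol. The step has a reaction energy in electronic energy between the minima at the two ends of the path at ωB97M-V/def2-TZVP//B3LYP-D3(BJ)/def2-SVP in the gas phase that comes to -98.5 kcal/mol.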